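Look at `O=[CH:9][C:6](=[O:5])[NH:7]O` with me and read off what sits where. You have a chain of two carbonyl carbons. A formyl group, with C9 as its carbon, is joined directly to the amide carbon C6, and C6 carries O5 as its carbonyl oxygen. N7 is the amide nitrogen, and it bears a hydroxyl group and the hydrogen H7, which makes this molecule a hydroxamic acid. With the labels on, the step as drawn is `O=[CH:9][C:6](=[O:5])[NH:7]O>>O=[CH2:9].O[N:7]=[C:6]=[O:5]`. What is called its class here: steps of two public data sets, computed anew, whose bonds form, break and change in order between the same elements and in the same pattern as this one's.

Where does the hydrogen go? H7 leaves N7 and lands on C9, across the amide carbon: N7-H7 breaks and C9-H7 forms. What happens to the chain of carbons? C6-C9 breaks, and the molecule comes apart into two fragments in the same step. So what do you have on the right of the arrow? C9 keeps its oxygen and its own hydrogen and now bears the former H7 as well, which gives you formaldehyde, `[CH2:9]=O`. The other fragment is hydroxy isocyanate, `[O:5]=[C:6]=[N:7]O`: N7-C6 rises to a double bond, and C6 now stands between N7 and O5. O5 is drawn with a double bond to C6 on both sides of the arrow. The hydroxyl group on N7 stays attached to it throughout, and its atoms carry no label. And where is the ring in all this? At the saddle point, four of the five named atoms, H7, N7, C6 and C9, form a ring, and C6-O5 lies outside it.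

Both barriers are electronic energies in the gas phase, counted from the minimum at the reactant end of the path, on geometries from B3LYP-D3(BJ)/def2-SVP. This step's barrier reads 85.8 kcal/mol at M06-2X/def2-TZVP and 85.0 kcal/mol at ωB97M-V/def2-TZVP, a move by -0.8 kcal/mol. For that change the class's median is -0.5 kcal/mol over 175 steps computed alike; eight of ten lie between -2.0 kcal/mol and +0.7 kcal/mol; this step lies inside that span. A small median move, -0.5 kcal/mol: what counts on a next step of this class computed alike is the allowance, 1.5 kcal/mol around the barrier at M06-2X/def2-TZVP with the median added: it held in eight of ten or more of these steps. For this step too the sum came within the allowance: 85.3 kcal/mol, 0.3 kcal/mol from its barrier at ωB97M-V/def2-TZVP; taken as it is, the barrier at M06-2X/def2-TZVP misses that at ωB97M-V/def2-TZVP by 0.8 kcal/mol; this step is one of the 175 steps counted.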